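How far apart do the two barriers lie when this amine oxide rearranges, with one path giving the E-alkene and the other the Z-alkene?

It pays to start with the drawing, before any energy comes in. The reactant is `COC[C@@H:8]([CH:6]=[CH2:5])[N+:1](C)(C)[O-:9]`. Start at C8, the carbon that carries the nitrogen. It bears one hydrogen, a methoxymethyl group, N1 and C6, and C6 is joined by a double bond to the methylene end, C5. N1 bears two methyl groups and O9, with a formal positive charge on N1 and a formal negative charge on O9. Follow the chain from O9 through N1, C8 and C6, and you arrive at C5.

Now take the change as drawn: `COC[C@@H:8]([CH:6]=[CH2:5])[N+:1](C)(C)[O-:9]>>COC/[CH:8]=[CH:6]/[CH2:5][O:9][N:1](C)C`. C5-O9 forms and C8-N1 breaks. In the same step C5-C6 drops to a single bond and C6-C8 rises to a double bond. The methoxymethyl group stays on C8, the two methyl groups stay on N1, and O9 stays bonded to N1.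

Here the fork appears. The new double bond between C6 and C8 has two carbon substituents: the methoxymethyl group on C8 and the methylene carbon C5 on C6. They can stand on opposite sides or on the same side. Opposite sides give the E-alkene `COC/C=C/CON(C)C`, and the same side gives the Z-alkene `COC/C=C\CON(C)C`. Both paths start from one reactant and change the same bonds, so each goes by the name of the alkene it ends in.

The forecaster reasoned that the two paths would differ only in the orientation of the methoxymethyl group on C8. The forecaster thought that on the way to the E-alkene this group could point away from the reacting atoms. The forecaster thought that the route to the Z-alkene would bring the group close to one methyl group on N1 and to the forming C5-O9 bond. It expected the cis arrangement in the forming alkene to add a further penalty. The forecaster argued that the ether oxygen would act the same way in either orientation. The forecaster expected that the E-alkene path would have the lower barrier, and it guessed a definite figure for the gap.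

Unless something else is named, an energy here is an electronic energy at ωB97M-V/def2-TZVP on geometries from B3LYP-D3(BJ)/def2-SVP in the gas phase and a barrier is counted from the reactant at its lowest located minimum. On the two barriers, the blind forecast that the E-alkene path would have the lower barrier holds: the barrier in electronic energy above the reactant at its lowest located minimum at ωB97M-V/def2-TZVP//B3LYP-D3(BJ)/def2-SVP in the gas phase on the E-alkene path, 20.5 kcal/mol, is lower than that on the Z-alkene path, 25.1 kcal/mol. The blind forecast of 2.5 kcal/mol for the gap by which the E-alkene path would lie below the other, both barriers taken in electronic energy above the reactant at its lowest located minimum at ωB97M-V/def2-TZVP//B3LYP-D3(BJ)/def2-SVP in the gas phase, came out 2.1 kcal/mol too small.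

Set side by side, the E-alkene path is favoured over the Z-alkene path, of the paths computed, and the barrier in electronic energy above the reactant at its lowest located minimum at ωB97M-V/def2-TZVP//B3LYP-D3(BJ)/def2-SVP in the gas phase of the Z-alkene path lies 4.6 kcal/mol above that of the E-alkene path.

That leaves the transition states themselves, and a word on the quantities used for them: the charges are IAO charges and the bond orders are of Wiberg's kind, in the IAO basis, at B3LYP-D3(BJ)/def2-SVP. Where does each transition state stand between reactant and product? The transition state is central in both paths. Within each one we can compare the bond that forms with the bond that breaks. At the E-alkene transition state, C8-N1 is further along than C5-O9, and at the Z-alkene transition state, C8-N1 is further along than C5-O9.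

What about the charges and the progress of the bonds, path against path? The two paths are about the same in the share of its change in bond order that C5-O9 has made, the share of its change in bond order that C8-N1 has made, the charge on C5, the charge on C8, the charge on N1 and the charge on O9, all at the transition state.

The products come next. The reaction energy in electronic energy between the reactant and the product, each at its lowest located minimum at ωB97M-V/def2-TZVP//B3LYP-D3(BJ)/def2-SVP in the gas phase on the E-alkene path, -11.3 kcal/mol, and that on the Z-alkene path, -10.4 kcal/mol, are about the same.

Last comes the pair of barriers from the method that supplied the geometries: the barrier in electronic energy above the reactant at its lowest located minimum at B3LYP-D3(BJ)/def2-SVP in the gas phase on the E-alkene path, 10.1 kcal/mol, is lower than that on the Z-alkene path, 14.7 kcal/mol.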